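`[H]/N=[C:4](/[C:8](C)=O)[C:5](C=C)=[CH2:7]`

The two reactions differ only in the group on C5: a vinyl group in `[H]/N=[C:4](/[C:8](C)=O)[C:5](C=C)=[CH2:7]`, a methyl group in `[H]/N=[C:4](/[C:8](C)=O)[C:5](C)=[CH2:7]`. C5 is one of the reacting atoms, although it takes part in neither the new bond nor the broken one. It lies between C4, the imine carbon that carries the acetyl group, and C7, the terminal methylene carbon. In both members the acetyl carbon C8 migrates across this unit. C4-C8 breaks and C8-C7 forms. The vinyl member gives `C=C[C:5](=[C:4]=N)[CH2:7][C:8](C)=O`, the methyl member `C[C:8](=O)[CH2:7][C:5](C)=[C:4]=N`. C4, C5, C7 and C8 make up a ring of four atoms at the transition state. The varied group is therefore attached to the atom next to both ends of the migration. What does the exchange do to the barrier? Does it alter how far C8 has left C4, or how close it has come to C7? Where does the step end in energy?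

For the energies, barriers are counted from the minimum at the reactant end of the path; unless something else is named they are given in electronic energy, in the gas phase, at ωB97M-V/def2-TZVP//B3LYP-D3(BJ)/def2-SVP. On the barrier, going from the vinyl member to the methyl member lowers the barrier in electronic energy above the minimum at the reactant end of the path at ωB97M-V/def2-TZVP//B3LYP-D3(BJ)/def2-SVP in the gas phase by 2.0 kcal/mol, from 75.5 kcal/mol to 73.5 kcal/mol.

The departure of the acetyl group from C4 and its arrival at C7 are taken next, and here the bond orders are of Wiberg's kind, in the IAO basis, at B3LYP-D3(BJ)/def2-SVP. In the optimised saddle point, C8-C7 at the transition state of the vinyl member, 2.04 Å, is longer than C4-C8, 1.99 Å. As to how far each bond has come, C4-C8 is further along than C8-C7 at the transition state of the vinyl member. Turning to the other substituent, C4-C8 at the transition state of the methyl member, 1.99 Å, is shorter than C8-C7, 2.05 Å. Set side by side, the two members are about the same in the C8-C7 distance, the C4-C8 distance, the share of its change in bond order that C8-C7 has made and the share of its change in bond order that C4-C8 has made, all at the transition state. For the place of the saddle point along the path, the transition state is central in both members.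

The end of the step remains. Both products hold a cumulated unit from nitrogen through C4 to C5, with the acetyl group now on C7. According to the calculation, the reaction energy in electronic energy between the minima at the two ends of the path at ωB97M-V/def2-TZVP//B3LYP-D3(BJ)/def2-SVP in the gas phase for the vinyl member, 5.6 kcal/mol, and that for the methyl member, 6.2 kcal/mol, are about the same.

Last comes the barrier at the level of the geometries themselves. The vinyl member has a 73.5 kcal/mol barrier in electronic energy above the minimum at the reactant end of the path at B3LYP-D3(BJ)/def2-SVP in the gas phase for the vinyl member. The methyl member has a 71.2 kcal/mol barrier in electronic energy above the minimum at the reactant end of the path at B3LYP-D3(BJ)/def2-SVP in the gas phase for the methyl member.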